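The bonds to be made and broken can be read from the drawing `COC(=O)C1CC[C:5](=[O+:6][O-:7])[CH2:1]C1>>COC(=O)[C@H]1CC[C:5]([O:6][OH:7])=[CH:1]C1`: H1-O7 forms and H1-C1 breaks. Alongside them, C1-C5 rises to a double bond and C5-O6 drops to a single bond. The ring of the reactant has six carbons and carries an ester group. In the drawing O6 bears the positive formal charge and O7 the negative one, and H1 starts on C1, the ring carbon next to C5. As drawn, from left to right, this step is a 1,4-shift of a hydrogen from the syn alkyl group of a carbonyl oxide to its end oxygen.

How high is the saddle point that H1 has to cross? And how far does that height depend on the kind of energy quoted and on the level that supplies it? The setting, unless another is named: electronic energy, ωB97M-V/def2-TZVP//B3LYP-D3(BJ)/def2-SVP, the gas phase, with a barrier measured from the reactant at its lowest located minimum. For this transfer between C1 and O7, the calculation finds a barrier of 14.5 kcal/mol above the reactant at its lowest located minimum, in electronic energy at ωB97M-V/def2-TZVP//B3LYP-D3(BJ)/def2-SVP in the gas phase.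

Now take the kinds of energy one at a time, at the same saddle point. With the vibrational ground state included, the step has a barrier of 11.9 kcal/mol above the reactant at its lowest located minimum, in electronic energy with zero-point energy at ωB97M-V/def2-TZVP//B3LYP-D3(BJ)/def2-SVP in the gas phase. Passing to enthalpy, the step shows a barrier of 11.5 kcal/mol above the reactant at its lowest located minimum, in enthalpy at ωB97M-V/def2-TZVP//B3LYP-D3(BJ)/def2-SVP in the gas phase. The free energy comes next, and there the step has a barrier of 12.5 kcal/mol above the reactant at its lowest located minimum, in free energy (harmonic, 1 atm) at ωB97M-V/def2-TZVP//B3LYP-D3(BJ)/def2-SVP in the gas phase. A different treatment of the soft vibrations yields a barrier of 12.3 kcal/mol above the reactant at its lowest located minimum, in free energy (low modes after Grimme, 1 atm) at ωB97M-V/def2-TZVP//B3LYP-D3(BJ)/def2-SVP in the gas phase.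

The standard state of a free energy for a dissolved species is the reference state of fixed concentration, a set amount of substance per litre, to which that free energy is referred. On that footing the step has a barrier of 12.5 kcal/mol above the reactant at its lowest located minimum, in free energy (harmonic, 1 M) at ωB97M-V/def2-TZVP//B3LYP-D3(BJ)/def2-SVP in the gas phase. The same footing, with the soft vibrations treated the other way, yields a barrier of 12.3 kcal/mol above the reactant at its lowest located minimum, in free energy (low modes after Grimme, 1 M) at ωB97M-V/def2-TZVP//B3LYP-D3(BJ)/def2-SVP in the gas phase.

The next question is what happens when the structures stay fixed and only the method of the energy changes. With the saddle point and the minima on both sides kept as optimised at B3LYP-D3(BJ)/def2-SVP, the barrier in electronic energy above the reactant at its lowest located minimum in the gas phase comes to 14.9 kcal/mol at B3LYP-D3(BJ)/def2-SVP, 17.4 kcal/mol at B3LYP/6-31G(d), 13.1 kcal/mol at PBE0-D3(BJ)/def2-SVP, 14.8 kcal/mol at ωB97X-D/def2-SVP and 14.5 kcal/mol at ωB97M-V/def2-TZVP. Each of these values can also be read against the level that supplied the geometries. Set against B3LYP-D3(BJ)/def2-SVP, B3LYP/6-31G(d)//B3LYP-D3(BJ)/def2-SVP raises the barrier, counted from the reactant at its lowest located minimum, by 2.5 kcal/mol; both barriers are in electronic energy in the gas phase. Beside that, set against B3LYP-D3(BJ)/def2-SVP, PBE0-D3(BJ)/def2-SVP//B3LYP-D3(BJ)/def2-SVP lowers the barrier, counted from the reactant at its lowest located minimum, by 1.8 kcal/mol; both barriers are in electronic energy in the gas phase. Finally, set against B3LYP-D3(BJ)/def2-SVP, ωB97X-D/def2-SVP//B3LYP-D3(BJ)/def2-SVP moves the barrier, counted from the reactant at its lowest located minimum, by 0.1 kcal/mol: the two values count as about the same; both barriers are in electronic energy in the gas phase.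

Where does the step lead? In `COC(=O)[C@@H]1C[CH:1]=[C:5]([O:6][OH:7])CC1`, O7 carries the former H1, O6 links O7 to C5, and C1 and C5 are joined by a double bond. The step shows a -18.8 kcal/mol reaction energy between the minima at the two ends of the path, in electronic energy at B3LYP-D3(BJ)/def2-SVP in the gas phase. The path closes with a -21.3 kcal/mol reaction energy between the minima at the two ends of the path, in electronic energy at ωB97M-V/def2-TZVP//B3LYP-D3(BJ)/def2-SVP in the gas phase.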